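In the forecaster's view, `N#Cc1cccc([C:1]#[N+:5][O-:8])c1.C/[CH:2]=[CH:4]/C=O>>C[C@H:2]1[C:1](c2cccc(C#N)c2)=[N:5][O:8][C@@H:4]1C=O` should bring together two electron-poor molecules. The step drawn here, read from left to right, is a 1,3-dipolar cycloaddition of a nitrile oxide to an alkene. Partner A is `N#Cc1cccc([C:1]#[N+:5][O-:8])c1`, which bears C1, N5 and O8, and partner B is `C/[CH:2]=[CH:4]/C=O`, which bears C2 and C4. As drawn, C1 carries the aryl ring, which also bears a cyano group, and N5 stands between C1 and O8. In the other molecule, C2 bears the methyl group and C4 bears the aldehyde group. Two bonds form, C1-C2 and O8-C4, and a five-membered ring closes.

The forecaster reasoned that the cyano group should withdraw electron density from partner A and lower its frontier orbitals. It thought that partner B would be electron-poor as well, and that two such molecules should react somewhat sluggishly. It assumed that the cyclic transition state would keep the barrier in check. It also assumed that binding in the complex of the two partners would have to be given back on the way up.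

For the new bonds, the forecaster reasoned that C1-C2 would form more tightly, since it mistook the dipole carbon for the more nucleophilic end, which in a nitrile oxide is the oxygen, and wrongly took C2 to stand outside the conjugation with the carbonyl, though C2 is the conjugated β carbon of the enal. On those premises it expected O8-C4 to stay longer, since the conjugation at C4 and the weaker oxygen interaction should hold that bond back. The forecaster concluded that both distances would remain well stretched relative to the product and that the alkene would stay largely intact. It inferred that the transition state should sit early on the path.

The calculation locates a saddle point with a single imaginary frequency of 379i cm-1, and the path runs in one stage. The next question is what it costs to reach that point. The level is ωB97M-V/def2-TZVP//B3LYP-D3(BJ)/def2-SVP in the gas phase, the energies are given in electronic energy and a barrier is counted from the complex of the two partners, unless something else is named. Between the frontier orbitals of the two molecules, the gap from the HOMO of partner A to the LUMO of partner B at B3LYP-D3(BJ)/def2-SVP, 5.2 eV, is larger than the gap from the HOMO of partner B to the LUMO of partner A at B3LYP-D3(BJ)/def2-SVP, 4.6 eV. Turning to the energy of the saddle point itself, the electronic distortion energy of partner A at B3LYP-D3(BJ)/def2-SVP in the gas phase, 18.0 kcal/mol, is larger than that of partner B, 6.5 kcal/mol. Against that distortion stands an electronic interaction energy of -16.6 kcal/mol between the two distorted partners at the transition state at B3LYP-D3(BJ)/def2-SVP in the gas phase. The 18.0 kcal/mol of electronic energy to distort partner A, the 6.5 kcal/mol of electronic energy to distort partner B and the electronic interaction energy of -16.6 kcal/mol between them add up to the barrier of 7.9 kcal/mol in electronic energy above the separated molecules at B3LYP-D3(BJ)/def2-SVP in the gas phase. Counted on the convention of this discussion, the step carries an 18.9 kcal/mol barrier at ωB97M-V/def2-TZVP//B3LYP-D3(BJ)/def2-SVP in the gas phase, in electronic energy, above the complex of the two partners. The blind forecast of 15.0 kcal/mol for the barrier in electronic energy above the complex of the two partners at ωB97M-V/def2-TZVP//B3LYP-D3(BJ)/def2-SVP in the gas phase lies 3.9 kcal/mol under the calculated value. The step as a whole comes with a -40.8 kcal/mol reaction energy at ωB97M-V/def2-TZVP//B3LYP-D3(BJ)/def2-SVP in the gas phase, in electronic energy, between the minima at the two ends of the path.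

The geometry of the saddle point can now be taken one bond at a time. For the new carbon-carbon bond, the optimised structure has a C1-C2 distance of 2.15 Å at the transition state. The forecast of 2.22 Å for C1-C2 is 0.07 Å longer than the calculated value and counts as a hit. For the new carbon-oxygen bond, the same structure has an O8-C4 distance of 2.39 Å. The forecast of 2.42 Å for O8-C4 is 0.03 Å longer than the calculated value and counts as a hit. The ring as finally closed has a C1-C2 distance of 1.52 Å at the product end of the path and an O8-C4 distance of 1.44 Å.

Distances alone leave open how far the electrons have moved, and bond orders speak to that. Bond orders are Wiberg bond orders in the IAO basis and charges are IAO charges, at B3LYP-D3(BJ)/def2-SVP. Within the ring, the bond order of C1-C2 at the transition state, 0.33, is larger than that of O8-C4, 0.18. The remaining ring bonds show a bond order of 2.03 for C1-N5 at the transition state, a bond order of 1.55 for C2-C4 and a bond order of 1.44 for N5-O8. In terms of progress, C1-C2 stands at 34% of its change in bond order, and O8-C4 stands at 20% of its change in bond order. On average the two forming bonds stand at 27% of their change in bond order. Along the path O8-C4 lags behind C1-C2. The blind forecast that the transition state would be early holds: this is an early transition state.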